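At the reactant end of the path, before any bond has started to change, there are two molecules, each with its own set of reacting atoms. The reaction as drawn is `CCC(=O)c1ccc([C:2]#[N+:6][S-:5])cc1.Br[C:3]#[CH:8]>>CCC(=O)c1ccc(-[c:2]2[n:6][s:5][c:3](Br)[cH:8]2)cc1`. As drawn, from left to right, this step is a 1,3-dipolar cycloaddition of a nitrile sulfide to an alkyne.

The nitrile sulfide is `CCC(=O)c1ccc([C:2]#[N+:6][S-:5])cc1`, and the alkyne is `Br[C:3]#[CH:8]`. In the nitrile sulfide, the reacting atoms form the chain C2, N6, S5. C2 is joined to N6 by a triple bond, and N6 is joined to S5 by a single bond. N6 bears a formal positive charge and S5 a formal negative charge. C2 holds no hydrogen: its remaining bond goes to a carbon of a benzene ring. That ring is the group next to the reacting chain, and para to C2 it bears a propanoyl group, a ketone carbonyl with an ethyl chain on its far side. The carbonyl carbon is bonded to the ring and to the ethyl chain, and it is no neighbour of any reacting atom. S5 is the other end of the chain and bears no substituent.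

In the alkyne, C3 and C8 are joined by a triple bond. C3 bears bromine and C8 bears hydrogen, and these two atoms are the whole of its substitution. The two ends of this alkyne therefore differ, and the reaction as drawn pairs them in one particular way: the carbon end of the chain, C2, meets the hydrogen-bearing C8, and the sulfur end, S5, meets the bromine-bearing C3.

Two bonds form, C2-C8 and S5-C3, and each joins one molecule to the other. No bond breaks as drawn. C2-N6 is drawn triple on the left and as a ring bond on the right, and the same holds for C8-C3. The product is `CCC(=O)c1ccc(-[c:2]2[n:6][s:5][c:3](Br)[cH:8]2)cc1`. Its five atoms C2, N6, S5, C3 and C8 make up a five-membered ring, in that order around it, and it is drawn with no formal charges. In this ring C2 keeps the benzene ring with its propanoyl group, C3 keeps the bromine, and C8 keeps the hydrogen.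

Energies are electronic, at B3LYP-D3(BJ)/def2-SVP in the gas phase, counted from the complex of the two partners; how far a bond has come means the share made of its change in Wiberg bond order between the path's two ends. The step has a barrier of 13.7 kcal/mol and a reaction energy of -79.0 kcal/mol. The saddle point has C2-C8 at 2.32 Å (bond order 0.22) and S5-C3 at 2.77 Å (bond order 0.20). 18%: so far, on the mean, the two forming bonds have come at the saddle point; over 205 steps of the class, computed alike, the median is 18%, and the middle eight tenths run from 16% to 20%: this step lies inside that span. Of these steps the half with a reaction energy of -75.4 kcal/mol or under has its saddle points at a median of 17%, the other half at 19%: in this class the bonds have come less far at the saddle points of the more downhill steps; this step is of the more downhill half. Three classes, computed alike and ordered by their median reaction energies, each with that median and, behind it, the median of how far the bonds have come at its saddle points: this step's own class, 205 steps: -75.4 kcal/mol, 18%; 342 steps of the kind a [2+2] cycloaddition of a ketene with a carbonyl compound to a beta-lactone: -30.7 kcal/mol, 34%; 632 steps of the kind an electrocyclic ring opening of a cyclobutenone to a vinylketene: -1.5 kcal/mol, 59%. Within 2 points of the median of this step's class: there lie eight of ten or more of its steps, and so much a next step of the class has to allow for; less far the more downhill that next step is. B3LYP-D3(BJ)/def2-SVP puts this step's reaction energy too high: on the same geometries ωB97M-V/def2-TZVP gives -86.9 kcal/mol. At ωB97M-V/def2-TZVP the median reaction energy for this step's class would be about -83 kcal/mol in place of -75.4 kcal/mol.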